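The bonds to make in `CS/[CH:2]=[CH:5]/[CH:3]=[CH2:7].c1coc(C[CH:1]=[O:9])n1>>CS[C@@H:2]1[CH:5]=[CH:3][CH2:7][O:9][C@@H:1]1Cc1ncco1` are C2-C1 and C7-O9. Nothing comes apart outright, but the drawn bonds around them change as well: C1-O9 drops to a single bond, C2-C5 drops to a single bond, C3-C7 drops to a single bond, and C5-C3 rises to a double bond.

Reading the left side: `[CH2:7]=[CH:3]/[CH:5]=[CH:2]/SC` is a chain of four carbons, C2, C5, C3 and C7, with a methylthio group on C2 and a methylene end at C7. In `[O:9]=[CH:1]Cc1ncco1`, the aldehyde carbon C1 is double-bonded to O9, and a methylene links C1 to a five-membered ring holding oxygen and nitrogen. In `CS[C@@H:2]1[CH:5]=[CH:3][CH2:7][O:9][C@@H:1]1Cc1ncco1`, the atoms C2, C5, C3, C7, O9 and C1 make up a six-membered ring. Sulfur stays on C2, the methylene and its five-membered ring stay on C1, and the ring's double bond lies between C5 and C3. The step drawn here, read from left to right, is a hetero-Diels-Alder reaction of a diene with a heterodienophile.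

The saddle point and the minima on both sides were optimised at B3LYP-D3(BJ)/def2-SVP, and every other level here is a single point on those geometries. The transition state is endo, with the reacting atoms in a ring of six atoms. What do I want to pin down? How far does the barrier differ from level to level on this one saddle point? Which way does each shift go? What happens to the reaction energy?

I take the levels by name: B3LYP/6-31G(d), then M06-2X/6-31G(d), which has the same basis set, then PBE0-D3(BJ)/def2-TZVP. Convention for these notes: unless something else is named, barriers are counted from the separated molecules and given in electronic energy, in the gas phase, at B3LYP-D3(BJ)/def2-SVP.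

Shifts come before barriers. Going from B3LYP-D3(BJ)/def2-SVP to B3LYP/6-31G(d)//B3LYP-D3(BJ)/def2-SVP, in electronic energy in the gas phase, raises the barrier, counted from the separated molecules, by 12.7 kcal/mol. For the next name on my list, going from B3LYP-D3(BJ)/def2-SVP to M06-2X/6-31G(d)//B3LYP-D3(BJ)/def2-SVP, in electronic energy in the gas phase, raises the barrier, counted from the separated molecules, by 1.4 kcal/mol. And for the third name, going from B3LYP-D3(BJ)/def2-SVP to PBE0-D3(BJ)/def2-TZVP//B3LYP-D3(BJ)/def2-SVP, in electronic energy in the gas phase, raises the barrier, counted from the separated molecules, by 2.2 kcal/mol.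

Now the barriers themselves, in the same order, starting from the geometry's own level. The list opens with a barrier of 16.7 kcal/mol at B3LYP-D3(BJ)/def2-SVP in the gas phase, in electronic energy, above the separated molecules. The first single point carries a barrier of 29.4 kcal/mol at B3LYP/6-31G(d)//B3LYP-D3(BJ)/def2-SVP in the gas phase, in electronic energy, above the separated molecules. The second comes with a barrier of 18.1 kcal/mol at M06-2X/6-31G(d)//B3LYP-D3(BJ)/def2-SVP in the gas phase, in electronic energy, above the separated molecules. The third stands at a barrier of 18.9 kcal/mol at PBE0-D3(BJ)/def2-TZVP//B3LYP-D3(BJ)/def2-SVP in the gas phase, in electronic energy, above the separated molecules.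

The other end of the path gets the same treatment, with the product set against the two starting molecules. Here the list opens with a -30.2 kcal/mol reaction energy at B3LYP-D3(BJ)/def2-SVP in the gas phase, in electronic energy, between the separate, relaxed molecules of the two sides. The first single point carries a -19.5 kcal/mol reaction energy at B3LYP/6-31G(d)//B3LYP-D3(BJ)/def2-SVP in the gas phase, in electronic energy, between the separate, relaxed molecules of the two sides. The second comes with a -37.0 kcal/mol reaction energy at M06-2X/6-31G(d)//B3LYP-D3(BJ)/def2-SVP in the gas phase, in electronic energy, between the separate, relaxed molecules of the two sides. The third stands at a -31.2 kcal/mol reaction energy at PBE0-D3(BJ)/def2-TZVP//B3LYP-D3(BJ)/def2-SVP in the gas phase, in electronic energy, between the separate, relaxed molecules of the two sides.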